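Start with what is drawn: `[C@@H]1([C@H](C)OC(=O)/C1=C/CCCCC)[OH:1].[C:9](C)([n+:8]1cn(cc1)C)=O.C[C:5](=O)[O-:4]>>[C@H]1(C)[C@H]([O:1][C:9](C)=O)/C(C(O1)=O)=C\CCCCC.[OH:4][C:5](C)=O.c1c[n:8]cn1C`. The substrate `O=C1/C(=C/CCCCC)[C@@H]([OH:1])[C@H](C)O1` is a five-membered cyclic ester with a chain joined to the ring by a double bond. Its hydroxyl oxygen O1 carries H1. In the acetyl methylimidazolium `Cn1c[n+:8](cc1)[C:9](=O)C`, the acetyl carbon C9 sits on the ring nitrogen N8, and N8 bears the positive charge. The acetate `[C:5](C)(=O)[O-:4]` bears the negative charge on O4. On the right stand the product `C[C:9]([O:1][C@@H]1/C(C(=O)O[C@H]1C)=C\CCCCC)=O`, with C9 and its acetyl group now on O1, then acetic acid `O=[C:5](C)[OH:4]` and the neutral methylimidazole `[n:8]1ccn(c1)C`. O1-C9 and H1-O4 form, while C9-N8 and O1-H1 break.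

In kind, the step is an acyl transfer from an acyl imidazolium ion to an alcohol, with a carboxylate taking the proton.

The forecaster saw the drawings, the bonds that change, the method and the questions, but no number. The forecaster assumed one concerted event with no stable tetrahedral intermediate. The forecaster judged the acetyl methylimidazolium a very strong acylating agent with an excellent leaving group. The forecaster expected the hydroxyl to be somewhat less nucleophilic near the unsaturated ester group. The forecaster expected a real cost for reorganising the ion pair in the gas phase and for bending the carbonyl out of plane. The forecaster reasoned toward a barrier from these points.

Acetate should be a strong base in the gas phase, so the forecaster expected the proton to sit well towards O4 in the transition structure. The forecaster reasoned that O1 would become a good nucleophile only as it lost the proton. That should stretch O1-H1 beyond a normal hydroxyl length. The forecaster expected O1-C9 to stay long compared with a finished ester bond.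

The origin of coordinates and energies is a neural network potential, OrbMol v2. The potential was fitted to ωB97M-V with def2-TZVPD. Electronic energies were corrected by a small network trained on related steps at the potential's target DFT level. The scale is gas-phase electronic energy, from the path's first minimum; at the start of the path the molecules form one complex.

This step has a barrier of 11.0 kcal/mol. The blind guess of 12.0 kcal/mol for the barrier ended up 1.0 kcal/mol too high. For the step as a whole, the computation shows an energy of reaction of -15.2 kcal/mol between the two end minima, where the products stay together as one complex. The start is one located arrangement of the partners, in one conformer, which need not be the lowest.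

Now the geometry. The Wiberg bond orders were taken from GFN2-xTB. Take the bond to the ring nitrogen. The reactants have C9-N8 at 1.45 Å at the path's start. The computed saddle point has C9-N8 of length 1.48 Å at the saddle point and C9-N8 with a bond order of 0.88.

On the acetate side, the acetic acid in the products has H1-O4 of length 0.97 Å at the path's product end. The saddle point shows H1-O4 of length 1.14 Å in the transition structure and H1-O4 with a bond order of 0.51. Within the acetate, the same structure has C5-O4 with a bond order of 1.24.

Next comes the new ester link. The product shows O1-C9 at 1.37 Å at the path's product end. The computed saddle point has O1-C9 with a bond order of 0.25 in the transition state. That structure gives O1-C9 at 2.13 Å in the transition state. The forecast of 1.80 Å for O1-C9 turned out 0.33 Å too short.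

That leaves the hydroxyl bond. The reactants show an O1-H1 separation of 0.99 Å in the path's first minimum. At the transition state the computation shows O1-H1 with a bond order of 0.33 at the saddle point. The same structure gives O1-H1 measuring 1.28 Å at the transition state. The guess of 1.20 Å for O1-H1 was 0.08 Å too short. Electronic energies hold no zero-point energy, and a hydrogen moves in this step. At the end of this path the imidazole has left the carbon; a shallow tetrahedral adduct on the way is not ruled out at the reference level.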